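`C[S@@:2]([CH2:7][CH3:9])=[N:6]S(=O)(=O)c1ncco1`

The bonds to be made and broken are H9-N6, H9-C9 and C7-S2, in this reaction: `C[S@@:2]([CH2:7][CH3:9])=[N:6]S(=O)(=O)c1ncco1>>[CH2:9]=[CH2:7].C[S:2][NH:6]S(=O)(=O)c1ncco1`. As drawn, from left to right, this step is a syn elimination of a sulfilimine over five centres, the nitrogen taking the beta hydrogen, giving an alkene and a sulfenamide. The reactant `[CH3:9][CH2:7][S@:2](C)=[N:6]S(=O)(=O)c1ncco1` has a sulfur, S2, that carries a methyl group and an ethyl group and is drawn with a double bond to N6. The ethyl group is attached through its methylene carbon, C7; C9 is its terminal methyl carbon, and H9 is one of the three hydrogens on C9. N6 carries a sulfonyl group and bears no hydrogen. The sulfonyl sulfur holds two oxygens and is attached to a five-membered ring containing one oxygen and one nitrogen, at the ring carbon between those two atoms. S2 is drawn as a stereocentre. In the step, H9-N6 forms, H9-C9 breaks and C7-S2 breaks, while C9-C7 rises to a double bond. The two carbons leave as ethene, `[CH2:9]=[CH2:7]`. In the sulfenamide `C[S:2][NH:6]S(=O)(=O)c1ncco1`, S2 now has a single bond to N6, and N6 now bears the former H9.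

Geometries from B3LYP-D3(BJ)/def2-SVP; on them electronic energies in the gas phase, barriers from the reactant at its lowest located minimum. Between B3LYP/def2-SVP and B3LYP-D3(BJ)/def2-SVP this step's barrier moves by -0.5 kcal/mol: from 25.6 kcal/mol to 25.1 kcal/mol. The class's own record, 95 steps computed alike: a median move of 0.0 kcal/mol, eight of ten from -0.8 kcal/mol to +0.8 kcal/mol: this step lies inside that span. Little comes from the class's median move, 0.0 kcal/mol, so look to the allowance; what carries over to a next step computed alike is the barrier at B3LYP/def2-SVP plus the class's median, with an allowance of 0.8 kcal/mol, as an estimate of the barrier at B3LYP-D3(BJ)/def2-SVP: eight of ten or more of the steps counted came within the allowance. The bare distance between this step's two barriers is 0.5 kcal/mol; after the median is added the sum, 25.6 kcal/mol, stands 0.5 kcal/mol away, within the allowance. This step belongs to the 95 steps counted. On the same geometries the more reliable ωB97M-V/def2-TZVP gives this step a barrier of 36.0 kcal/mol.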